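Start with the drawing and ask what sits at the reacting atoms: `[CH3:9][OH:5].CC(=O)OC[C:4](C(F)F)=[O:3]>>[CH2:9]=[O:5].CC(=O)OC[C@@H:4](C(F)F)[OH:3]`. As drawn, from left to right, this step is an uncatalysed transfer of two hydrogens from an alcohol to a carbonyl group. What do you see on the left? The alcohol is methanol: C9 carries three hydrogens, one of them H9, and is bonded to O5, which carries H5. The other molecule is a ketone. Its carbonyl carbon C4, double-bonded to O3, bears a difluoromethyl group and a methylene group whose oxygen belongs to an acetate ester. Which bonds change? H9 passes from C9 to C4: H9-C9 breaks and H9-C4 forms. H5 passes from O5 to O3: O5-H5 breaks and H5-O3 forms. What becomes of the two carbon-oxygen bonds? C9-O5 rises to a double bond, and you can read that product as formaldehyde. C4-O3 drops to a single bond, and O3 is now a hydroxyl oxygen. And C4? It carries four different groups, H9, the hydroxyl group, the difluoromethyl group and the methylene group, and the product is drawn with one defined configuration at that carbon.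

Every structure stays as optimised in the gas phase; a solvent model changes the energy alone; each barrier stands above the separated molecules; the level is B3LYP-D3(BJ)/def2-SVP throughout, and the kind of energy is electronic. In a conductor-like polarizable continuum model of acetonitrile this step's barrier is 20.8 kcal/mol; in the SMD (solvation model based on density) continuum model of acetonitrile it is 20.0 kcal/mol: a change of -0.8 kcal/mol. In the class as counted, 249 steps, the shifts centre on a median of -0.8 kcal/mol, with eight of ten inside -1.0 kcal/mol to -0.5 kcal/mol; this step is one of the counted; it lies within that span. If a further step of this class is in question, the estimate of the barrier in the SMD model of acetonitrile is the value in the conductor-like model of acetonitrile less 0.8 kcal/mol, in most cases within 0.3 kcal/mol, the farthest that the span runs from its median; the margin tells how well the one model's barrier can stand in for the other's, nothing on either model's accuracy. Put to this step, the rule gives 20.8 kcal/mol less 0.8 kcal/mol, or 20.0 kcal/mol: to the tenth the barrier computed in the SMD model of acetonitrile; had nothing been taken off, 0.8 kcal/mol would lie between the two.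

How often such an estimate holds was counted on some computed cases of the class; for further cases it may hold less often.

On the same geometries the more reliable ωB97M-V/def2-TZVP puts this step's gas-phase barrier 10.6 kcal/mol higher than B3LYP-D3(BJ)/def2-SVP does.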